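A: Read the groups off `Oc1c(OC[CH:6]=[CH2:9])[c:5]c([C@@H]2[C@@H]([C@H](c3c(cc(cc3O2)O)O)SCCO)OC(c2cc(O)c(c(O)c2)O)=O)cc1O>>OCCS[C@@H]1[C@@H](OC(c2cc(c(O)c(c2)O)O)=O)[C@@H](c2cc(c(O)c3[c:5]2[C@H:6](CO3)[CH2:9])O)Oc2c1c(O)cc(c2)O` as drawn. C5 is an aryl carbon carrying the radical. One ring neighbour of C5 bears the oxygen of the allyl group, and the other bears the carbon of the oxygen-containing ring. The same aryl ring carries two hydroxyl groups. C6 is the inner alkene carbon, joined to the methylene on that oxygen, and C9 is the terminal methylene.

B: Which bonds change?

A: C6-C5 forms, and C9-C6 becomes single, with the radical on C9 in the product. The product has a new five-membered ring, with the allyl oxygen as one member.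

A: The drawing shows an attack of an aryl radical on an allyl group that makes a five-membered ring.

B: How long is the forming bond at the transition state, and how far does it shorten in the product?

A: The transition state shows C6-C5 at 2.34 Å at the transition state, and the product has a C6-C5 separation of 1.53 Å at the product end.

B: And the alkene bond across the three pictures?

A: The reactant has C9-C6 measuring 1.32 Å at the reactant end of the path, the transition state C9-C6 at 1.34 Å at the saddle and the product C9-C6 at 1.49 Å at the path's end.

B: How high does the barrier lie?

A: Here barriers start from the reactant-side minimum, in gas-phase electronic energy. Structures and energies were obtained with OrbMol v2 (a neural network potential). For this closure the computation shows a barrier of 5.0 kcal/mol. The path started from a single starting conformer.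

B: And where does the step finish?

A: Its energy balance is a reaction energy of -32.8 kcal/mol from one end of the path to the other. The potential approximates ωB97M-V/def2-TZVPD.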